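`CC(c1c([c:8]cc(c1)Cc1c(cc(cc1C)OCC(=O)O[C@H]1CNCCC1)C)OC[CH:1]=[CH2:2])C`

A: Look at C8: it is the ring carbon bearing the radical. One ring neighbour carries a hydrogen, the other carries the oxygen of the allyl group, and beyond that oxygen-bearing carbon stands an isopropyl group. The allyl chain runs from that oxygen through a methylene to C1, which is double-bonded to the terminal methylene C2. Drawn out: `CC(c1c([c:8]cc(c1)Cc1c(cc(cc1C)OCC(=O)O[C@H]1CNCCC1)C)OC[CH:1]=[CH2:2])C>>C(c1cc(c2[c:8]([CH2:2][CH:1]CO2)c1)C(C)C)c1c(cc(cc1C)OCC(O[C@H]1CNCCC1)=O)C`.

B: Which bonds change between the two sides?

A: C2-C8 forms, and C2-C1 turns into a single bond. No bond is drawn breaking. In the product the radical stands on C1, and the new ring holds C8, C2, C1, the methylene, the oxygen and the oxygen-bearing ring carbon. The change drawn is a closure of a six-membered ring by an aryl radical on an allyl group.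

B: Two things are open, then. How close do C2 and C8 stand at the transition state? And has the double bond between C1 and C2 changed there?

A: The computation returns a C2-C8 length of 2.32 Å at the transition state, beside C2-C1 of length 1.34 Å in the transition structure.

B: And on the two sides of it?

A: For comparison, there are a C2-C1 distance of 1.32 Å at the start of the path and a C2-C1 distance of 1.49 Å at the product end of the path. The new bond itself has C2-C8 of length 1.51 Å in the path's last minimum.

B: How large is the barrier, and where does the step end?

A: Note that the measure is gas-phase electronic energy, from the reactant-side minimum. OrbMol v2 (a neural network potential) produced both energies and geometries. The calculation gives this step a barrier of 8.1 kcal/mol. For the same step it finds a reaction energy of -37.4 kcal/mol from start to end of the path. The path was followed from a single initial conformer. The potential was fitted to ωB97M-V/def2-TZVPD.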